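Which bonds are made and lost when the two molecules of `C1C[C:5](=[O+:7][O-:4])C1.C[OH:9]>>C[O:9][C:5]1([O:7][OH:4])CCC1` become one, and what does the calculation give for the two sides of that step?

The step drawn here, read from left to right, is an addition of the O-H bond of a single water or alcohol molecule across a carbonyl oxide, computed in the gas phase.

The carbonyl oxide `[O-:4][O+:7]=[C:5]1CCC1` is built on a four-membered carbon ring. Its reacting carbon, C5, is a ring atom with a double bond to O7. O7 carries the formal positive charge and has a single bond to O4, the terminal oxygen, which carries the formal negative charge. The partner `C[OH:9]` is methanol, whose O9 bears a methyl group and the hydrogen H9. The product `C[O:9][C:5]1([O:7][OH:4])CCC1` is one neutral molecule. On that side, C5-O9 forms and joins the methoxy oxygen to the ring carbon. O9-H9 breaks and O4-H9 forms, which places H9 on the terminal oxygen and makes O7 and O4 a hydroperoxy group on C5. C5-O7 drops to a single bond, and the formal charges on O7 and O4 are gone.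

The class is one in which two molecules become one; both reaction energies are taken between the separate, relaxed molecules of the two sides, the reactant side's energy being taken off the product side's; a single level serves throughout, B3LYP-D3(BJ)/def2-SVP in the gas phase, for geometries and harmonic frequencies too. In electronic energy the reaction energy is -51.7 kcal/mol, with zero-point energy -48.0 kcal/mol: this step's correction comes to +3.7 kcal/mol. Joining two molecules into one turns part of their free motion into vibrations; each vibration holds zero-point energy even at absolute zero, and the product side carries more of that energy. Class aside, over 22,029 computed steps in which two molecules become one, none larger than 28 non-hydrogen atoms, the corrections centre on a median of +4.5 kcal/mol, with four in five between +3.4 kcal/mol and +5.6 kcal/mol; a step of an unknown class can go by this: add 4.5 kcal/mol to its electronic reaction energy, give or take 1.1 kcal/mol. That count is mostly of cycloadditions, though, and a whole class of any kind can lie outside its margin. Within the class, over 95 counted steps, the correction has its median at +3.7 kcal/mol; +2.9 kcal/mol to +4.9 kcal/mol holds four of five; this step's own correction lies inside that range. The reaction energy with zero-point energy of a further step of this class is estimated by its electronic reaction energy plus 3.7 kcal/mol, the margin being 1.2 kcal/mol (how far that range reaches from its median); the margins told here describe the correction's spread, not the reaction energy's accuracy. Worked on this step, the rule by the count of molecules gives -47.2 kcal/mol; computed: -48.0 kcal/mol; 0.8 kcal/mol apart, inside the count's margin of 1.1 kcal/mol. The class's rule on this step: -51.7 kcal/mol plus 3.7 kcal/mol gives -48.0 kcal/mol, which is the computed value to the tenth; the nearer estimate is the class's.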